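Take the step as drawn: `CO/[CH:2]=[CH:6]/[CH2:8][B:5]1OCCO1>>CO[C@@H:2]([CH:6]=[CH2:8])[B:5]1OCCO1`. In the reactant a methoxy group sits on C2, C2 is doubly bonded to C6, and C6 is joined to the methylene carbon C8, which carries the boron B5. The ring as drawn has five members: two oxygens, two carbons and the boron. In the product B5 and the methoxy group share the carbon C2, and C6 and C8 make up a vinyl group. B5-C2 forms and B5-C8 breaks; C8-C6 rises to a double bond, and C6-C2 drops to a single bond.

The step drawn here, read from left to right, is a 1,3-borotropic shift of an allylboron compound.

How high is the saddle point between these two structures? A sceptic asks what that question needs before any figure can be trusted: from which minimum is the height counted, with which level of theory, and in which medium? Energies are given in electronic energy at ωB97M-V/def2-TZVP//B3LYP-D3(BJ)/def2-SVP in the gas phase, unless something else is named, and a barrier is counted from the reactant at its lowest located minimum. On that footing the calculation arrives at a barrier in electronic energy above the reactant at its lowest located minimum at ωB97M-V/def2-TZVP//B3LYP-D3(BJ)/def2-SVP in the gas phase that comes to 48.8 kcal/mol.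

Does the figure depend on the starting point of the count? The path has a minimum of its own at the reactant end, and that has to be checked as a zero. Counted from there, the saddle point stands at a barrier in electronic energy above the minimum at the reactant end of the path at ωB97M-V/def2-TZVP//B3LYP-D3(BJ)/def2-SVP in the gas phase that comes to 48.8 kcal/mol.

What becomes of the height when the geometries stay and the level of theory changes? On the geometries optimised at B3LYP-D3(BJ)/def2-SVP, the saddle point's and those of the minima on both sides, the barrier in electronic energy above the reactant at its lowest located minimum in the gas phase comes to 49.6 kcal/mol at B3LYP-D3(BJ)/def2-SVP, 50.6 kcal/mol at B3LYP-D3(BJ)/6-31G(d), 47.5 kcal/mol at M06-2X/def2-TZVP, 45.1 kcal/mol at PBE0-D3(BJ)/def2-SVP and 48.8 kcal/mol at ωB97M-V/def2-TZVP. Each of these still has to be set against the level that produced the geometries. In electronic energy in the gas phase, the change from B3LYP-D3(BJ)/def2-SVP to B3LYP-D3(BJ)/6-31G(d)//B3LYP-D3(BJ)/def2-SVP moves the barrier, counted from the reactant at its lowest located minimum, by 1.0 kcal/mol, which counts as about the same. A second comparison stands beside it: in electronic energy in the gas phase, the change from B3LYP-D3(BJ)/def2-SVP to M06-2X/def2-TZVP//B3LYP-D3(BJ)/def2-SVP lowers the barrier, counted from the reactant at its lowest located minimum, by 2.1 kcal/mol. A third remains: in electronic energy in the gas phase, the change from B3LYP-D3(BJ)/def2-SVP to PBE0-D3(BJ)/def2-SVP//B3LYP-D3(BJ)/def2-SVP lowers the barrier, counted from the reactant at its lowest located minimum, by 4.5 kcal/mol.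

And does a surrounding continuum move the saddle point? Going from the gas phase to a conductor-like polarizable continuum model of acetonitrile at B3LYP-D3(BJ)/def2-SVP, in electronic energy, moves the barrier, counted from the reactant at its lowest located minimum, by 0.1 kcal/mol, which counts as about the same. The same check comes next: going from the gas phase to the SMD (solvation model based on density) continuum model of acetonitrile at B3LYP-D3(BJ)/def2-SVP, in electronic energy, moves the barrier, counted from the reactant at its lowest located minimum, by 0.2 kcal/mol, which counts as about the same. Then comes the other solvent: going from the gas phase to a conductor-like polarizable continuum model of toluene at B3LYP-D3(BJ)/def2-SVP, in electronic energy, moves the barrier, counted from the reactant at its lowest located minimum, by 0.1 kcal/mol, which counts as about the same. Its second model remains to be asked: going from the gas phase to the SMD (solvation model based on density) continuum model of toluene at B3LYP-D3(BJ)/def2-SVP, in electronic energy, moves the barrier, counted from the reactant at its lowest located minimum, by 0.2 kcal/mol, which counts as about the same.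

Where, finally, does the step lead? The step has a 10.1 kcal/mol reaction energy in electronic energy between the minima at the two ends of the path at ωB97M-V/def2-TZVP//B3LYP-D3(BJ)/def2-SVP in the gas phase. The path shows a 10.8 kcal/mol reaction energy in electronic energy between the minima at the two ends of the path at B3LYP-D3(BJ)/def2-SVP in the gas phase.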